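`C[C:5]#[N+:4][O-:2].c1cncc([CH:6]=[CH2:9])c1>>C[C:5]1=[N:4][O:2][CH2:9][C@H:6]1c1cccnc1`

`Clc1ccc([C:5]#[N+:4][O-:2])cc1.c1cncc([CH:6]=[CH2:9])c1>>Clc1ccc([C:5]2=[N:4][O:2][CH2:9][C@H:6]2c2cccnc2)cc1`

One class holds both reactions shown: taken from left to right as drawn, either one is a 1,3-dipolar cycloaddition of a nitrile oxide to an alkene.

The single change between the two reactions is the group on C5: a methyl group in the methyl member, a 4-chlorophenyl group in the 4-chlorophenyl member. On the left-hand side of each member stand two separate molecules. One is the nitrile oxide, a chain of C5, N4 and O2 with a triple bond from carbon to nitrogen, a positive charge on N4 and a negative charge on O2. The other, in both members, is a pyridine ring carrying a vinyl group: C6 is the vinyl carbon attached to the ring, and C9 is the methylene end. On the right-hand side stands one molecule, with a new five-membered ring made up of C5, N4, O2, C9 and C6. Two bonds are new there: C5-C6 joins the nitrile oxide carbon to the ring-bearing vinyl carbon, and O2-C9 joins the oxygen to the methylene end. No pair of atoms comes apart. C6-C9 drops to a single bond. C5-N4, triple on the left, is drawn double on the right, and the formal charges on N4 and O2 are gone. The changed group is bonded directly to C5 on the left-hand side, and directly to C5 on the right-hand side, where C5 is a ring carbon. It therefore sits on an atom whose bonds change, on both sides. In the 4-chlorophenyl member, the chlorine stands para to the carbon bonded to C5.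

A reaction energy is, for both members, the difference between the separate, relaxed molecules of the two sides, left-hand side subtracted from right-hand side; neither the kind of energy nor the level changes: each number is an electronic reaction energy at B3LYP-D3(BJ)/def2-SVP; the same structures, those optimised in the gas phase, are used in both media; lower means more negative or less positive, and a lower member is named only where the two differ by more than 1.0 kcal/mol.

The methyl member has a reaction energy of -39.9 kcal/mol in the gas phase, the 4-chlorophenyl member one of -41.7 kcal/mol: a difference of 1.8 kcal/mol, and the 4-chlorophenyl member lies lower.

The methyl member's reaction energy in a conductor-like polarizable continuum model of toluene amounts to -39.4 kcal/mol, the 4-chlorophenyl member's to -41.6 kcal/mol; the two differ by 2.2 kcal/mol, with the 4-chlorophenyl member the lower.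

Subtracting the methyl member's reaction energy from the 4-chlorophenyl member's gives the energy of a formal exchange: the 4-chlorophenyl member's reaction forwards, the methyl member's backwards.

From the gas phase to the conductor-like model of toluene, +0.5 kcal/mol is the shift of the methyl member's reaction energy and +0.1 kcal/mol that of the 4-chlorophenyl member's: the difference goes from -1.8 kcal/mol to -2.2 kcal/mol, a change of 0.4 kcal/mol.

In this class, where 865 pairs of 961 reactions are counted, signs aside, the median is 0.4 kcal/mol for a reaction energy's shift and 0.3 kcal/mol for a difference's change, and 0.7 kcal/mol bounds the change in eight pairs out of ten; for the 624 pairs that can be ranked in the gas phase, the ranking in the conductor-like model of toluene is the same in 589, reversed in none and too close to call in 35; this pair was itself counted.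

Given a further pair from this class, no correction is applied: the difference in the gas phase is taken over in the conductor-like model of toluene, and eight times out of ten that misses by 0.7 kcal/mol or less; of the 624 ranked pairs the ranking survives in 589; single reaction energies are shifted more, but less than twice as much: 0.4 kcal/mol against 0.3 kcal/mol in the median; whether the continuum model is right in itself, these counts do not say.

Held against that rule, this pair's difference changes by 0.4 kcal/mol, within the rule's 0.7 kcal/mol; the 4-chlorophenyl member stays the lower member, in the gas phase and in the conductor-like model of toluene.

How often such an estimate holds was counted on some computed cases of the class; for further cases it may hold less often.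

With the geometries unchanged, a better level, ωB97M-V/def2-TZVP, gives gas-phase reaction energies of -47.1 kcal/mol for the methyl member and -48.8 kcal/mol for the 4-chlorophenyl member.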